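Start at the aromatic end of the drawing: `O=C(Nc1csc(Cc2c(Cl)cccc2Cl)n1)N[O:6][C@H:5]1[O:3][CH2:2][CH2:4][CH2:1][CH2:7]1`. A dichlorophenyl ring, with chlorine on each carbon flanking its attachment point, hangs from a methylene linker on a thiazole. The thiazole carries a urea, and the far nitrogen of that urea is bonded to O6. O6 sits on C5, the acetal carbon of a saturated ring that also holds O3. Both energies and geometries rest on OrbMol v2 (a neural network potential). Follow the ring path C5-C7-C1-C4-C2-O3: C7, C1, C4 and C2 are plain methylenes, and C5 alone bears a substituent, the whole urea and aryl arm. No bond forms or breaks: this is a tetrahydropyran ring leaving its chair. The drawing leaves some questions open. Where does O6 point in the chair? Which shapes are the minima? How far does the ring pucker along the way? Is this chair the lower of the pair? In the chair, O6 on C5 is axial. From the chair the ring moves to a twist-boat. The ring's puckering amplitude goes from 0.54 Å in the chair to 0.57 Å at the top of the barrier and to 0.76 Å in the twist-boat. Whether this chair is the lower of the two was not computed. Barriers start from the starting minimum, in gas-phase electronic energy. Leaving the chair takes a climb of 8.0 kcal/mol to the saddle point. A single initial conformer underlies the barrier. The end lies 3.4 kcal/mol above the start. The potential aims to copy ωB97M-V in def2-TZVPD. The twist-boat faces a barrier of 4.6 kcal/mol for the way back. The step stops short of the inverted chair, which was not calculated.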